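`S=[C:5]([NH:6]c1ccc(cc1)C)[N:3]1[CH2:8][CH2:7][N:4]([CH2:2][C@H](O)COc2c(C(=O)c3ccccc3)cccc2)[CH2:1][CH2:9]1`

A piperazine ring lies at the centre of this molecule, with a benzene ring at the end of each arm. At N3 the thiocarbonyl carbon C5 leads through N6 to a benzene ring bearing a methyl group. At N4 a chain begins at C2, carries a hydroxyl group on the next carbon, and reaches a benzene ring through an ether oxygen; a ketone joins that ring to a further benzene ring.

`S=[C:5]([NH:6]c1ccc(cc1)C)[N:3]1[CH2:8][CH2:7][N:4]([CH2:2][C@H](O)COc2c(C(=O)c3ccccc3)cccc2)[CH2:1][CH2:9]1`

The moving part is the piperazine ring itself, read in order from C9 through C1, N4, C7 and C8 to N3. No bond forms or breaks: this is a piperazine ring passing out of its chair. In the chair, C2 on N4 is equatorial. The neural network potential OrbMol v2 gave energies and coordinates.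

The forecaster began at N3, where the thiocarbonyl group drew on the nitrogen lone pair and left that atom nearly planar, and reasoned that a ring flattened at this end had fewer staggered torsions to strain, placing the barrier somewhat below that of a simple carbocyclic chair. At N4, C2 was taken to swing toward an isoclinal position without serious clashes, while the aryl ketone ether arm simply trailed behind. The hydroxyl on the carbon next to C2 was judged likely to hydrogen-bond to the N4 lone pair, and this contact was thought to survive the ring change, adding little to the barrier and rewarding the end point little. With the aryl amino group at N6 pointing away from the ring, the sulfur was seen to press on the hydrogens of C8 and C9, a strain that a twist form eased for a small stabilisation. The end point was therefore pictured as a twist-boat, lying somewhat less far above the chair than for an unsubstituted ring.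

From the chair the ring passes to a boat-like form. Gas-phase electronic energy is meant, counted from the starting minimum. Leaving the chair takes a climb of 8.9 kcal/mol to the saddle point. The path started from one starting conformer. The guess for the barrier, 9.5 kcal/mol, turned out 0.6 kcal/mol too high. The second minimum sits 5.8 kcal/mol above the first, leaving a return barrier of 3.1 kcal/mol. For the end minus the start the guess was 5.0 kcal/mol, 0.8 kcal/mol too low. The potential was built to copy ωB97M-V with def2-TZVPD. At the transition state the sum of the three bond angles at N4 comes to 333°; it is about 335° in the chair and about 350° in the boat-like form. In the chair the ring's puckering amplitude is 0.57 Å, at the saddle point 0.64 Å, in the boat-like form 0.73 Å. The twist about C5-N3 (zero when flat) measures about 5° at the saddle point. The inverted chair lies beyond this step and was not calculated.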